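A: One look at the structures: `C[Se@@:4](=[O:3])[CH2:1][CH2:8]c1cccc(Cl)c1>>C[Se:4][OH:3].Clc1cccc([CH:8]=[CH2:1])c1`. The forecaster pictured a cyclic transfer in which O3 would take H8 from C8 while Se4 would leave C1.

B: What can be read straight off the drawing?

A: Se4 is bonded to a methyl group, to O3 and to C1. C1 is joined to C8, and C8 bears H8 and the chlorophenyl ring. H8-O3 forms; H8-C8 and C1-Se4 break. The step drawn here, read from left to right, is a selenoxide syn elimination.

B: What did the forecaster make of the height of the barrier?

A: The forecaster reasoned that the carbon-selenium bond would be weak and the selenium-oxygen bond strongly polarized. It thought the aryl ring on C8 would ease the step further.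

B: And the lengths at the transition state?

A: The forecaster expected C1-Se4 to be stretched appreciably but still unbroken. It expected H8 to stand between C8 and O3, a little nearer O3, because the oxygen should be strongly basic.

B: What look did it give the transition state as a whole?

A: The forecaster concluded that the transition state would be early, on account of an exothermic step and an eased barrier. It reasoned that the cyclic arrangement would point the same way.

B: Now the calculation. Start with the bond to hydrogen.

A: The calculation has H8-C8 measuring 1.10 Å at the reactant end of the path, and then H8-C8 measuring 1.34 Å at the transition state. The forecast of 1.35 Å for H8-C8 is 0.01 Å longer than the calculated value and counts as a hit.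

B: The bond to selenium?

A: The computed path goes from C1-Se4 measuring 2.01 Å at the reactant end of the path to C1-Se4 measuring 2.37 Å at the transition state. The forecast of 2.30 Å for C1-Se4 is 0.07 Å shorter than the calculated value and counts as a hit.

B: What about the oxygen side of the hydrogen?

A: There we meet H8-O3 measuring 1.28 Å, and then H8-O3 measuring 0.97 Å at the product end of the path.

B: How high is the climb?

A: One convention for all the energies: barriers are counted from the minimum at the reactant end of the path; unless something else is named they are given in enthalpy, in the gas phase, at ωB97M-V/def2-TZVP//B3LYP-D3(BJ)/def2-SVP. The calculation arrives at a barrier of 20.9 kcal/mol in enthalpy above the minimum at the reactant end of the path at ωB97M-V/def2-TZVP//B3LYP-D3(BJ)/def2-SVP in the gas phase. The blind forecast of 18.0 kcal/mol for the barrier in enthalpy above the minimum at the reactant end of the path at ωB97M-V/def2-TZVP//B3LYP-D3(BJ)/def2-SVP in the gas phase lies 2.9 kcal/mol under the calculated value.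

B: And the balance of the whole step?

A: The two ends are separated by a reaction energy in enthalpy between the minima at the two ends of the path at ωB97M-V/def2-TZVP//B3LYP-D3(BJ)/def2-SVP in the gas phase that comes to -3.6 kcal/mol.

B: Let us turn to the electrons. What do the atoms at the reacting centre carry?

A: First the definitions: bond orders are Wiberg bond orders in the IAO basis and charges are IAO charges, at B3LYP-D3(BJ)/def2-SVP. Selenium goes from a charge of 1.08 e on Se4 at the reactant end of the path to a charge of 0.77 e on Se4 at the transition state. Oxygen goes from a charge of -0.89 e on O3 at the reactant end of the path to a charge of -0.71 e on O3 at the transition state.

B: How far have the bonds come?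

A: The transition state holds H8-O3 with a bond order of 0.41, H8-C8 with a bond order of 0.47 and C1-Se4 with a bond order of 0.54. Beside them stands C8-C1 with a bond order of 1.28. In terms of progress, H8-O3 stands at 48% of its change in bond order, and H8-C8 stands at 51% of its change in bond order. H8-C8 and H8-O3 are about equally far along at the transition state. For the bond to selenium, C1-Se4 stands at 37% of its change in bond order at the transition state.

B: And over all three bonds?

A: On average the three forming and breaking bonds stand at 45% of their change in bond order. The structure has a synchronicity of 0.91 at the transition state.

B: Does the path break into stages?

A: Along the path the bonds change in one stage. Along the path H8-C8 and H8-O3 change together.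

B: So what of the look of the transition state?

A: The blind forecast that the transition state would be early does not hold: the transition state is central.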